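Student: In this ring contraction of `C[C:4]1=[C:2](O)C[N:8](C)[C:3]1=[O:1]` to `CC(=C=O)C1(O)CN1C`, where does the nitrogen stand on the way from one carbon to the other, and how high is the pass?

Start with the ring of four atoms in which everything happens: N8, C3, C4 and C2. In the reactant `C[C:4]1=[C:2](O)C[N:8](C)[C:3]1=[O:1]` three of its four sides are bonds already. N8 is bonded to the carbonyl carbon C3, C3 is bonded to C4, and C4 is joined to C2 by the double bond of the enol, with the hydroxyl group on C2. The fourth side, between N8 and C2, is open; these two atoms are linked only through the methylene carbon that lies outside the four.

Now read the product `C[C:4](=[C:3]=[O:1])[C:2]1(O)C[N:8]1C`. N8-C2 forms, and with the methylene carbon this closes a three-membered ring that holds the nitrogen. N8-C3 breaks, so the five-membered ring is opened. C2-C4 drops to a single bond, and C3-C4 rises to a double bond. C3 then carries two double bonds, one to C4 and one to O1, and hangs as a side chain on the small ring. The nitrogen thus passes from C3 to C2 across the ring of four.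

The drawings leave three questions open. Do the two bonds at nitrogen change one after the other, or as a pair? Where on the way does the transition state lie? And how high is it?

Two conventions before we walk: barriers are counted from the minimum at the reactant end of the path; unless something else is named they are given in electronic energy, in the gas phase, at B3LYP-D3(BJ)/def2-SVP; and the charges are IAO charges and the bond orders are of Wiberg's kind, in the IAO basis.

Look at the two distances from N8, to C2 and to C3, at a point near the reactant end of the walk. The calculation gives that 26% into the stretch of the path in which the bonds change, the electronic energy at B3LYP-D3(BJ)/def2-SVP in the gas phase stands at 33.1 kcal/mol above the minimum at the reactant end of the path; N8-C2 is 2.28 Å long (bond order 0.02), N8-C3 is 1.46 Å long (0.97).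

Keep your eye on the same two distances and their bond orders, and move on to a point toward the product side. Here the calculation gives that 75% into that stretch the energy stands at 74.7 kcal/mol; N8-C2 is 1.61 Å long (bond order 0.73), N8-C3 is 1.82 Å long (0.46).

Between these two stations lies the top of the path. As for its place, the calculation finds that the transition state comes at 69% of the stretch of the path in which the bonds change.

How high is the pass itself? For the climb the calculation gives a 76.6 kcal/mol barrier in electronic energy above the minimum at the reactant end of the path at B3LYP-D3(BJ)/def2-SVP in the gas phase. On the same geometries, the second method gives a 75.9 kcal/mol barrier in electronic energy above the minimum at the reactant end of the path at ωB97M-V/def2-TZVP//B3LYP-D3(BJ)/def2-SVP in the gas phase.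

That leaves your question about the sequence at nitrogen, and the calculation finds that along the path N8-C2 and N8-C3 change together.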